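`CC[S-:1].C[CH2:6][F:4]`

Two bonds are at stake, and both meet at one carbon: S1-C6 forms and C6-F4 breaks. That is read straight off the drawn reaction, `CC[S-:1].C[CH2:6][F:4]>>CC[S:1][CH2:6]C.[F-:4]`. The sulfur S1 of `CC[S-]` carries the negative formal charge at the start. The carbon C6 of `C[CH2:6][F:4]` is a methylene group that holds the fluorine F4 and a methyl group. At the end the charge stands on the free fluoride `[F-]`, and C6 is bonded to sulfur in `CCSCC`.

The drawing tells what changes and is silent on everything a sceptic wants to know. Where do the atoms stand at the reactant end of the stretch in which the bonds change, and what is the energy there? Where on that stretch does the transition state lie? Where does each of the two bonds reach the midpoint of its change? How high is the barrier, and does a second level of theory give the same height?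

None of these questions can be taken up until the terms are fixed. A word on how much bond there is between two atoms needs a definition: by bond order is meant the Wiberg bond order in the IAO basis, by charge the IAO charge. An energy needs a zero, a level and a medium: barriers are counted from the complex of the two partners; the geometries were optimised in that medium too; unless something else is named they are given in electronic energy, in a conductor-like polarizable continuum model of acetonitrile, at B3LYP-D3(BJ)/ma-def2-SVP (with p functions on hydrogen).

Now to the reactant end. What has to be known there is the distance from sulfur to carbon, the length of the bond to fluorine, and the energy of that arrangement. In the calculation, at 3% of the stretch of the path in which the bonds change the electronic energy at B3LYP-D3(BJ)/ma-def2-SVP (with p functions on hydrogen) in a conductor-like polarizable continuum model of acetonitrile is 9.8 kcal/mol above the complex of the two partners, with S1-C6 at 2.91 Å (bond order 0.06), C6-F4 at 1.46 Å (0.78).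

The next thing to ask is where the top of the path is. Located on the same scale, the transition state comes at 43% of the stretch of the path in which the bonds change. As for its character, judged by how far the bond changes have come, the transition state is central.

A sceptic then asks whether the path holds any resting place between its ends. The computed profile settles that: the path runs in one stage.

What of the two bonds taken one at a time? For the bond to sulfur, S1-C6 reaches half of its change at 48% of the stretch of the path in which the bonds change. For the bond to fluorine, C6-F4 reaches half of its change at 40% of that stretch.

Beyond the top, the same three things are worth looking at again: the two distances at C6, their bond orders, and the energy. On the product side of the saddle point, at 51% of the stretch of the path in which the bonds change the electronic energy at B3LYP-D3(BJ)/ma-def2-SVP (with p functions on hydrogen) in a conductor-like polarizable continuum model of acetonitrile is 21.0 kcal/mol above the complex of the two partners, with S1-C6 at 2.48 Å (bond order 0.53), C6-F4 at 1.99 Å (0.29).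

There remains the height itself. The path has a 21.8 kcal/mol barrier in electronic energy above the complex of the two partners at B3LYP-D3(BJ)/ma-def2-SVP (with p functions on hydrogen) in a conductor-like polarizable continuum model of acetonitrile. One number from one method is thin ground, and the same geometries were given a second treatment, which yields a 26.8 kcal/mol barrier in electronic energy above the complex of the two partners at ωB97M-V/def2-TZVP//B3LYP-D3(BJ)/ma-def2-SVP (with p functions on hydrogen) in a conductor-like polarizable continuum model of acetonitrile.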